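We start with the ring as drawn, `C[C@H:6]1[CH:2]=[C:1](c2ncco2)[CH2:9][N:7]=[N:3]1`, and we walk round it atom by atom. C6 carries a methyl group and one hydrogen, and it is bonded to N3. N3 is double-bonded to N7, N7 is bonded to the methylene carbon C9, and C9 is bonded to C1. C1 carries the oxazole ring and is double-bonded to C2, and C2 links back to C6. That gives a ring of six atoms. The methyl group stands on a reacting atom, and the oxazole ring stands on C1, next to C9. Now we put the second reactant beside it, `C[C@@H:6]1[CH:2]=[C:1](c2ncco2)[CH2:9][N:7]=[N:3]1`. The one change in the drawing is the configuration at C6. These reactants are mirror images, and either enantiomer can take either of the paths that follow.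

We write both paths out: `C[C@H:6]1[CH:2]=[C:1](c2ncco2)[CH2:9][N:7]=[N:3]1>>C/[CH:6]=[CH:2]/[C:1](c1ncco1)=[CH2:9].[N:7]#[N:3]` and `C[C@@H:6]1[CH:2]=[C:1](c2ncco2)[CH2:9][N:7]=[N:3]1>>C/[CH:6]=[CH:2]\[C:1](c1ncco1)=[CH2:9].[N:7]#[N:3]`. On each of them C6-N3 breaks and C9-N7 breaks in the same step, and N7-N3 rises to a triple bond as the nitrogen pair leaves. Among the carbons, C6-C2 rises to a double bond, C1-C9 rises to a double bond and C2-C1 drops to a single bond. The bonds are the same on both paths. The fork lies in the name: one path ends in the E-alkene, the other in the Z-alkene.

The forecaster reasoned that the four carbons would flatten toward a diene, with the methyl on C6 going outside or inside. A methyl outside would give the E-alkene, and a methyl inside would give the Z-alkene. The inside methyl would come close to the hydrogens on C9, and that contact should already be felt at the transition state. The forecaster reasoned that the loss of the nitrogen molecule would make the transition state early, and that only part of the penalty would show. The forecaster expected that the E-alkene path would have the lower barrier, and it guessed a figure for the gap.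

What follows is electronic energy at ωB97M-V/def2-TZVP on geometries from B3LYP-D3(BJ)/def2-SVP in the gas phase wherever nothing else is named, with each barrier counted from the reactant at its lowest located minimum. The blind forecast that the E-alkene path would have the lower barrier holds: the barrier in electronic energy above the reactant at its lowest located minimum at ωB97M-V/def2-TZVP//B3LYP-D3(BJ)/def2-SVP in the gas phase on the Z-alkene path, 18.4 kcal/mol, is higher than that on the E-alkene path, 12.8 kcal/mol. On the size of the gap, the blind forecast of 2.5 kcal/mol for the gap by which the E-alkene path would lie below the other, both barriers taken in electronic energy above the reactant at its lowest located minimum at ωB97M-V/def2-TZVP//B3LYP-D3(BJ)/def2-SVP in the gas phase, came out 3.1 kcal/mol too small. The E-alkene path is favoured over the Z-alkene path, of the paths computed, and the barrier in electronic energy above the reactant at its lowest located minimum at ωB97M-V/def2-TZVP//B3LYP-D3(BJ)/def2-SVP in the gas phase of the E-alkene path lies 5.6 kcal/mol below that of the Z-alkene path.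

Next we look at the product sides, `C=C(/C=C/C)c1ncco1` and `C=C(/C=C\C)c1ncco1`, each with dinitrogen. The reaction energy in electronic energy between the separate, relaxed molecules of the two sides at ωB97M-V/def2-TZVP//B3LYP-D3(BJ)/def2-SVP in the gas phase on the E-alkene path, -33.7 kcal/mol, is lower than that on the Z-alkene path, -31.9 kcal/mol.

Now we open up the two transition states and compare them atom by atom. Bond orders are Wiberg bond orders in the IAO basis and charges are IAO charges, at B3LYP-D3(BJ)/def2-SVP. The two paths are about the same in the share of its change in bond order that C6-N3 has made, the charge on C6, the charge on C9, the charge on N7 and the charge on N3, all at the transition state. The contrast lies at the other breaking bond, C9-N7. The share of its change in bond order that C9-N7 has made at the Z-alkene transition state, 37%, is larger than that at the E-alkene transition state, 31%.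

We finish by reading the barriers at the level that supplied the geometries. The barrier in electronic energy above the reactant at its lowest located minimum at B3LYP-D3(BJ)/def2-SVP in the gas phase on the E-alkene path, 9.4 kcal/mol, is lower than that on the Z-alkene path, 14.3 kcal/mol.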